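Which bonds have to be made and broken in `C/[N:2]=[C:1](\C1OCCO1)[N-:6][N+:4]#[C:7]c1ccccc1>>C[n:2]1[c:1](C2OCCO2)[n:6][n:4][c:7]1-c1ccccc1`, and what margin does the barrier of this step carry for a further step of its class?

The step drawn here, read from left to right, is a ring closure of an N-imidoyl nitrile imine to a 4H-1,2,4-triazole.

The bond to be made is C7-N2, and no bond breaks outright in the drawing. In the reactant, N2 carries a methyl group and is double-bonded to C1. C1 carries a dioxolanyl group, a saturated ring of three carbons and two oxygens that is attached through the carbon between the two oxygens, and C1 is singly bonded to N6. N6 bears a formal negative charge and is joined to N4, which bears a formal positive charge. N4 is triple-bonded to C7, and C7 carries a phenyl group. These five atoms form an open chain, with N2 and C7 at its ends. C7-N2 closes between those ends; C1-N2 drops to a single bond, N6-C1 rises to a double bond, and C7-N4 drops to a double bond. New in the product is a five-membered ring of three nitrogens and two carbons. In it, N2 is bonded to its methyl group, to C1 and to C7, while N6 and N4 have lost their formal charges and each bears two ring bonds.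

The two barriers are taken from the reactant at its lowest located minimum; one level serves throughout, B3LYP-D3(BJ)/def2-SVP, for geometries and harmonic frequencies too; free energies are for an ideal gas at 1 atm, 298.15 K; in this class one molecule passes through the saddle point. To the electronic barrier are added the changes in zero-point energy and thermal enthalpy and the entropy term, which is minus the temperature times the change in entropy. +0.4 kcal/mol: that is the correction of this step, whose barrier is 4.1 kcal/mol in electronic energy and 4.5 kcal/mol in free energy. One molecule keeps its translation and nearly all its rotation: the entropy term alone comes to +1.4 kcal/mol. Four in five of 65 counted steps of the class show a correction from 0.0 kcal/mol to +1.2 kcal/mol, median +0.6 kcal/mol; this step's correction lies inside that range. With 0.6 kcal/mol added, the electronic barrier met the barrier in free energy within 0.6 kcal/mol in at least four of five counted steps; the same serves for a further step of the class. The rule's answer for this step is 4.7 kcal/mol, the calculated barrier 4.5 kcal/mol; they part by 0.2 kcal/mol: inside the margin.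

How often such an estimate holds was counted on some computed cases of the class; for further cases it may hold less often.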